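The bonds at stake, by atom label, read straight off the drawn reaction: `FC(F)[C:1]#[N+:6][S-:9].CCN(C)[C:8]#[N:5]>>CCN(C)[c:8]1[s:9][n:6][c:1](C(F)F)[n:5]1`. The step drawn here, read from left to right, is a 1,3-dipolar cycloaddition of a nitrile sulfide to a nitrile. Two bonds have to be made, C1-N5 and S9-C8, and two triple bonds, C1-N6 and N5-C8, each drop to a double bond as drawn. On the left stand two molecules. In the nitrile sulfide, C1 is joined by a triple bond to N6, which carries the formal plus charge, and N6 is joined to S9, which carries the formal minus charge. C1 also bears a difluoromethyl group. The partner is a cyanamide: C8 is joined by a triple bond to N5, and C8 also bears an amine nitrogen with one ethyl and one methyl group. On the right stands one molecule, a thiadiazole, whose five-membered ring runs C8, S9, N6, C1, N5 and back to C8. Both formal charges are gone from the product. There the difluoromethyl group stands on C1, a ring carbon flanked by N5 and N6, and the amine nitrogen stands on C8, a ring carbon flanked by N5 and S9. A reaction energy is the difference between the separate, relaxed molecules of the two sides; the energies are electronic, in the gas phase; the two levels differ in how the energy is computed, not in the structures: the geometries are those of B3LYP-D3(BJ)/def2-SVP. This step's reaction energy reads -68.5 kcal/mol at B3LYP-D3(BJ)/def2-SVP and -65.0 kcal/mol at B3LYP-D3(BJ)/def2-TZVP; that is a shift of +3.5 kcal/mol. In this class, with 61 steps counted, shifts run from +2.6 kcal/mol to +4.0 kcal/mol in eight cases of ten, with a median of +3.3 kcal/mol; among those counted, this step lies inside that span. For a further step of this class, the estimate of the reaction energy at B3LYP-D3(BJ)/def2-TZVP is the value at B3LYP-D3(BJ)/def2-SVP plus 3.3 kcal/mol, give or take 0.7 kcal/mol (how far that span reaches from its median); the margin tells how well the one level can stand in for the other in this class, not how accurate either is. Applied to this step, the rule turns -68.5 kcal/mol into -65.2 kcal/mol (plus 3.3 kcal/mol), where B3LYP-D3(BJ)/def2-TZVP gives -65.0 kcal/mol; the two values lie 0.2 kcal/mol apart, inside the margin.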